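Start with what sits on the reacting atoms in this reaction: `C=C/[CH:8]=[N+:9](/C)[O-:5].FC(F)C[C:2]#[CH:6]>>C=C[C@H:8]1[N:9](C)[O:5][CH:6]=[C:2]1CC(F)F`. What do you see on the left? C8 carries a vinyl group and a hydrogen, and it is doubly bonded to N9. N9 bears a methyl group and O5, with a positive formal charge on N9 and a negative one on O5. And the other partner? C6 is the terminal carbon of a triple bond and carries a hydrogen, while C2 carries a methylene bearing a difluoromethyl end. The step drawn here, read from left to right, is a 1,3-dipolar cycloaddition of a nitrone to an alkyne. Which bonds must change? C8-C2 forms, O5-C6 forms, C8-N9 drops to a single bond, and C2-C6 drops to a double bond. The product holds a five-membered ring, with the vinyl group still on C8 and the side chain still on C2.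

What would you expect from the structures alone? The forecaster reasoned that the vinyl group on C8 should make the nitrone a somewhat better dipole. It thought the difluoroethyl group would slightly activate the triple bond. The forecaster argued that an alkyne should still carry a higher intrinsic barrier than an alkene. The exchange of two pi bonds for two sigma bonds should release a great deal of energy. The forecaster judged that the conjugation lost at C8 would cost part of that.

Now you need a number, and a convention for it. What follows is electronic energy at ωB97M-V/def2-TZVP on geometries from B3LYP-D3(BJ)/def2-SVP in the gas phase, with each barrier counted from the separated molecules, wherever nothing else is named. How high is the barrier? The calculation gives a barrier of 13.4 kcal/mol at ωB97M-V/def2-TZVP//B3LYP-D3(BJ)/def2-SVP in the gas phase, in electronic energy, above the separated molecules. The blind forecast of 14.0 kcal/mol for the barrier in electronic energy above the separated molecules at ωB97M-V/def2-TZVP//B3LYP-D3(BJ)/def2-SVP in the gas phase came out 0.6 kcal/mol too high, which counts as a hit.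

Does the number depend on the method? Level after level on the same structures (the saddle point and the minima on both sides, from B3LYP-D3(BJ)/def2-SVP), the barrier in electronic energy above the separated molecules in the gas phase reads 8.8 kcal/mol at B3LYP-D3(BJ)/def2-SVP, 14.9 kcal/mol at B3LYP-D3(BJ)/def2-TZVP, 16.6 kcal/mol at ωB97X-D/def2-TZVP and 13.4 kcal/mol at ωB97M-V/def2-TZVP. How far does it move from the geometry's own level? From B3LYP-D3(BJ)/def2-SVP to B3LYP-D3(BJ)/def2-TZVP//B3LYP-D3(BJ)/def2-SVP the barrier, counted from the separated molecules, rises by 6.1 kcal/mol; both barriers are in electronic energy in the gas phase. From B3LYP-D3(BJ)/def2-SVP to ωB97X-D/def2-TZVP//B3LYP-D3(BJ)/def2-SVP the barrier, counted from the separated molecules, rises by 7.8 kcal/mol; both barriers are in electronic energy in the gas phase.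

Where does the step lead? The step has a -39.0 kcal/mol reaction energy at ωB97M-V/def2-TZVP//B3LYP-D3(BJ)/def2-SVP in the gas phase, in electronic energy, between the minima at the two ends of the path. The geometry's own method gives a -35.1 kcal/mol reaction energy at B3LYP-D3(BJ)/def2-SVP in the gas phase, in electronic energy, between the minima at the two ends of the path. The calculation also has a -45.9 kcal/mol reaction energy at ωB97M-V/def2-TZVP//B3LYP-D3(BJ)/def2-SVP in the gas phase, in electronic energy, between the separate, relaxed molecules of the two sides. The blind forecast of -36.0 kcal/mol for the reaction energy in electronic energy between the separate, relaxed molecules of the two sides at ωB97M-V/def2-TZVP//B3LYP-D3(BJ)/def2-SVP in the gas phase came out 9.9 kcal/mol too high.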